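What happens to the atoms in this step, and what can be said of its barrier?

Start with what the drawing puts at the reacting atoms: `C[C:1](=[S:5])[O:3][c:6]1ccc(F)cc1>>C[C:1]([S:5][c:6]1ccc(F)cc1)=[O:3]` has a methyl group on C1 and a fluorinated aryl ring on O3, joined through C6.

The step drawn here, read from left to right, is a 1,3 shift of an aryl group from oxygen to sulfur in O-aryl thiono compounds.

C1 also bears a double bond to S5 and a single bond to O3. S5 is a terminal atom, bonded to C1 alone. O3 bridges C1 and the ring. The ring has six carbon atoms and bears one fluorine. That fluorine stands para to C6, on the carbon opposite it.

At C6, one partner replaces another: the C6-O3 bond breaks and the C6-S5 bond forms, with the ring passing from oxygen to sulfur. At C1 the drawing shows a second change: O3-C1 rises to a double bond and C1-S5 drops to a single bond. In the product, S5 is the new bridge between C1 and the ring, and O3 is a terminal carbonyl oxygen.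

Geometries from B3LYP-D3(BJ)/def2-SVP; on them electronic energies in the gas phase, barriers from the reactant at its lowest located minimum.

This step's barrier is 43.3 kcal/mol at B3LYP/def2-SVP and 42.8 kcal/mol at B3LYP-D3(BJ)/def2-SVP: it moves by -0.5 kcal/mol.

The median move among 253 steps of its class computed alike is -0.2 kcal/mol; eight of ten moves range from -0.5 kcal/mol to +0.3 kcal/mol: this step lies at the lower edge of that span.

The class's median move is small, -0.2 kcal/mol, so it is the allowance that counts; for a next step computed alike expect the barrier at B3LYP-D3(BJ)/def2-SVP within 0.5 kcal/mol of its barrier at B3LYP/def2-SVP plus the class's median: the sum lay that near in eight of ten or more of the steps counted.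

The bare distance between this step's two barriers is 0.5 kcal/mol; after the median is added the sum, 43.1 kcal/mol, stands 0.3 kcal/mol away, within the allowance.

None of the 253 steps counted is this step.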